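Question: for the rearrangement `[H]/N=[C:7](\C)[N+:6](=O)[C:1]([O-:5])=[CH2:3]>>[H]/N=[C:7](\C)[O:5][C:1](=[CH2:3])[N:6]=O`, how high is the barrier, and how does the number differ among the levels applied to the same stationary points?

Answer. The new bond is C7-O5, which forms, and the old one is C7-N6, which breaks. In the reactant `[H]/N=[C:7](\C)[N+:6](=O)[C:1]([O-:5])=[CH2:3]` the imidoyl carbon C7 carries a methyl group and an imine nitrogen and is attached to N6, the positively charged nitrogen that also bears a doubly bonded oxygen. N6 is in turn attached to C1, and C1 holds both the negatively charged oxygen O5 and the methylene carbon C3. The atoms C7, N6, C1 and O5 thus form a chain, and the imidoyl group migrates from one end of the N6, C1, O5 unit to the other. In the product `[H]/N=[C:7](\C)[O:5][C:1](=[CH2:3])[N:6]=O` O5 is an ether oxygen between C7 and C1, N6 is left as the nitrogen of a neutral nitroso group on C1, and both formal charges are gone. The methylene carbon C3 is drawn with a double bond to C1 on both sides of the arrow.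

Two things are open. How high is the saddle point above the reactant minimum, and where does the product minimum lie? To state any energy a convention is needed: the level is B3LYP-D3(BJ)/def2-SVP in the gas phase and the energies are given in electronic energy, unless something else is named; a barrier is counted from the minimum at the reactant end of the path.

For the climb, the calculation finds that with the saddle point and the minima on both sides kept as optimised at B3LYP-D3(BJ)/def2-SVP, the barrier in electronic energy above the minimum at the reactant end of the path in the gas phase comes to 21.3 kcal/mol at B3LYP-D3(BJ)/def2-SVP, 21.0 kcal/mol at B3LYP/def2-SVP and 18.4 kcal/mol at ωB97M-V/def2-TZVP. For the product side, the geometry's own level yields a reaction energy in electronic energy between the minima at the two ends of the path at B3LYP-D3(BJ)/def2-SVP in the gas phase that comes to -18.4 kcal/mol.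

What does each single-point level do to the barrier? Taking the same functional name without its added term to begin with, set against B3LYP-D3(BJ)/def2-SVP, B3LYP/def2-SVP//B3LYP-D3(BJ)/def2-SVP moves the barrier, counted from the minimum at the reactant end of the path, by 0.3 kcal/mol, which counts as about the same, both in electronic energy in the gas phase. On these structures the computation also has a reaction energy in electronic energy between the minima at the two ends of the path at B3LYP/def2-SVP//B3LYP-D3(BJ)/def2-SVP in the gas phase that comes to -19.3 kcal/mol.

Turning to the remaining level, set against B3LYP-D3(BJ)/def2-SVP, ωB97M-V/def2-TZVP//B3LYP-D3(BJ)/def2-SVP lowers the barrier, counted from the minimum at the reactant end of the path, by 3.0 kcal/mol, both in electronic energy in the gas phase. Its single points on the two minima return a reaction energy in electronic energy between the minima at the two ends of the path at ωB97M-V/def2-TZVP//B3LYP-D3(BJ)/def2-SVP in the gas phase that comes to -28.0 kcal/mol.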